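Two bonds have to be made and none broken in `O=c1o[cH:7][cH:2][cH:1][c:3]1Cl.O=[N+]([O-])c1ccc([C:8]#[CH:9])cc1>>O=C1O[C@@H:7]2[CH:2]=[CH:1][C@@:3]1(Cl)[C:8](c1ccc([N+](=O)[O-])cc1)=[CH:9]2`: C3-C8 and C7-C9. The step drawn here, read from left to right, is a Diels-Alder reaction of a 2-pyrone with an alkyne. The pyrone `O=c1o[cH:7][cH:2][cH:1][c:3]1Cl` is a ring of six atoms, five carbons and one oxygen, with a carbonyl group on the carbon next to that oxygen. C3 carries the chlorine and is bonded to the carbonyl carbon; C7 carries a hydrogen and is bonded to the ring oxygen; the ring runs on from C3 through C1 and C2 to C7. Drawn with localised bonds, the pyrone has double bonds at C3-C1 and C2-C7 and a single bond at C1-C2. The alkyne `O=[N+]([O-])c1ccc([C:8]#[CH:9])cc1` carries a nitrophenyl ring on C8, and C9 is its terminal carbon, with one hydrogen. The product is `O=C1O[C@@H:7]2[CH:2]=[CH:1][C@@:3]1(Cl)[C:8](c1ccc([N+](=O)[O-])cc1)=[CH:9]2`. In it C3 and C7 each have four single bonds, and the carbonyl carbon and the ring oxygen form a bridge linking C3 and C7. C3-C1 and C2-C7 drop to single bonds, C1-C2 rises to a double bond, and C8-C9, triple in the alkyne, drops to a double bond.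

The drawing leaves open the place of the transition state, its height and the order of the two bond changes. The account rests on C3-C8 and C7-C9; charges are IAO charges and bond orders are Wiberg bond orders in the IAO basis. The level is B3LYP-D3(BJ)/def2-SVP in the gas phase and the energies are given in electronic energy, unless something else is named; a barrier is counted from the complex of the two partners. Where does the transition state lie? The transition state comes at 27% of the stretch of the path in which the bonds change. How far have the bond changes come there? Judged by how far the bond changes have come at the transition state, 32% on average (under 40% early, over 60% late), the transition state is early; the per cent of the stretch says where it lies on the way, which is another measure. Which of the two new bonds has come further at that point? C7-C9 is further along than C3-C8 at the transition state. How high does the transition state stand? The climb comes to a 21.5 kcal/mol barrier in electronic energy above the complex of the two partners at B3LYP-D3(BJ)/def2-SVP in the gas phase. Beside it stands a 27.3 kcal/mol barrier in electronic energy above the complex of the two partners at ωB97M-V/def2-TZVP//B3LYP-D3(BJ)/def2-SVP in the gas phase.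

Do the two new bonds change together or one after the other? Along the path C7-C9 changes before C3-C8. The atoms to look at now are C7 and C9. 51% into the stretch of the path in which the bonds change, the electronic energy at B3LYP-D3(BJ)/def2-SVP in the gas phase stands at 15.5 kcal/mol above the complex of the two partners; C3-C8 is 2.52 Å long (bond order 0.30), C7-C9 is 1.60 Å long (0.86). The bond to look at now is C3-C8. 97% into that stretch the energy stands at -9.5 kcal/mol; C3-C8 is 1.68 Å long (bond order 0.84), C7-C9 is 1.53 Å long (0.98). At 97% of that stretch the path is not yet at its end: the energy there lies 15.2 kcal/mol above the minimum at the product end of the path. The step has a -24.7 kcal/mol reaction energy in electronic energy between the minima at the two ends of the path at B3LYP-D3(BJ)/def2-SVP in the gas phase.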